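`COC(OC)[C:2]#[N+:5][N-:4]/[C:1](OC)=[N:8]/C`

Which bonds have to be made and broken among C2, N5, N4, C1 and N8? Read them off the step as drawn: `COC(OC)[C:2]#[N+:5][N-:4]/[C:1](OC)=[N:8]/C>>COC(OC)[c:2]1[n:8](C)[c:1](OC)[n:4][n:5]1`. The step drawn here, read from left to right, is a ring closure of an N-imidoyl nitrile imine to a 4H-1,2,4-triazole.

What is the reactant? You have an open chain of five atoms, running from C2 through N5, N4 and C1 to N8. C2 is triple-bonded to N5, N4 is singly bonded to C1, and C1 is double-bonded to N8. N5 carries a formal plus charge and N4 a formal minus charge. What sits on this chain? C2 bears a dimethoxymethyl group, C1 a methoxy group and N8 a methyl group.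

Which bond is new? C2-N8 forms, and it joins the two ends of the chain. No bond breaks outright. The triple bond C2-N5 becomes a double bond, N4-C1 rises to a double bond, and C1-N8 drops to a single bond. What do you get? A neutral five-membered ring with no formal charges, in which N8 is now bonded to C2, to C1 and to its methyl group.

In this class one molecule passes through the saddle point; its barriers here are measured from the reactant at its lowest located minimum, at B3LYP-D3(BJ)/def2-SVP, gas phase, on that level's own geometries and harmonic frequencies. Vibrations keep half a quantum each even at absolute zero: the zero-point energy; its change on the way to the saddle point goes into the barrier. In electronic energy the barrier is 8.2 kcal/mol, with zero-point energy 7.6 kcal/mol: this step's correction comes to -0.6 kcal/mol. 65 steps counted for the class: a median correction of -0.5 kcal/mol, four in five between -0.6 kcal/mol and -0.4 kcal/mol; this step's correction lies at the lower end of that range. The rule to carry over: electronic barrier less 0.5 kcal/mol gives the barrier with zero-point energy, within 0.1 kcal/mol for at least four in five counted steps. Applied here the rule yields 7.7 kcal/mol, the calculation 7.6 kcal/mol; that leaves 0.1 kcal/mol, which is inside the margin.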